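What is the barrier of the step `C[C:4]([CH:8]=[CH2:3])=[CH2:5].CCOC(=O)[C:1]#[C:6]C(F)(F)F>>CCOC(=O)[C:1]1=[C:6](C(F)(F)F)[CH2:5][C:4](C)=[CH:8][CH2:3]1`, and how does the quoted value depend on the kind of energy and on the starting point of the count?

On the alkyne, C1 carries the ester group and C6 carries the trifluoromethyl group. In the other molecule, C4 carries a methyl group and stands between C5, a methylene end, and C8, which is joined to the methylene end C3. Two bonds form, C3-C1 and C5-C6. C3-C8 and C4-C5 drop to single bonds, C8-C4 rises to a double bond, and C1-C6 goes from a triple to a double bond. The product holds a ring of six atoms: C1, C6, C5, C4, C8 and C3.

As drawn, from left to right, this step is a Diels-Alder reaction with an alkyne as the dienophile.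

Turning an acyl group about its bond to the alkyne carbon can give more than one saddle point, and only one of them is given here, so its barrier is not shown to be the lowest; in a check of twelve reactions of ester and ketone alkynes (b3lyp-d3bj with def2-svp, three starts each, one group turned) two or three were found, the next about as high as the lowest on ten.

The forecaster reasoned that the ester and the trifluoromethyl group made the alkyne strongly electron-poor and a good partner for an electron-rich diene. It reasoned that the methyl group on C4 lent some extra activation. The barrier should therefore sit well below that of an unactivated alkyne. The forecaster expected the distortion of the alkyne and the cis-like conformation of the diene to add to the cost. For the energy of the whole step, the forecaster reasoned that two pi bonds were traded for two sigma bonds. That exchange should be strongly downhill.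

Now to the numbers. Unless something else is named, an energy here is an electronic energy at ωB97M-V/def2-TZVP on geometries from B3LYP-D3(BJ)/def2-SVP in the gas phase and a barrier is counted from the separated molecules. For the bare electronic energy the calculation arrives at a barrier that comes to 13.3 kcal/mol in electronic energy above the separated molecules at ωB97M-V/def2-TZVP//B3LYP-D3(BJ)/def2-SVP in the gas phase. As to the height of this climb, the blind forecast of 21.0 kcal/mol for the barrier in electronic energy above the separated molecules at ωB97M-V/def2-TZVP//B3LYP-D3(BJ)/def2-SVP in the gas phase came out 7.7 kcal/mol too high.

The same saddle point can be quoted in other kinds of energy. The first step along that ladder brings a barrier that comes to 14.2 kcal/mol in electronic energy with zero-point energy above the separated molecules at ωB97M-V/def2-TZVP//B3LYP-D3(BJ)/def2-SVP in the gas phase. The second brings a barrier that comes to 13.8 kcal/mol in enthalpy above the separated molecules at ωB97M-V/def2-TZVP//B3LYP-D3(BJ)/def2-SVP in the gas phase. The third brings a barrier that comes to 27.8 kcal/mol in free energy (harmonic, 1 atm) above the separated molecules at ωB97M-V/def2-TZVP//B3LYP-D3(BJ)/def2-SVP in the gas phase. Going from electronic energy to free energy (harmonic, 1 atm) at B3LYP-D3(BJ)/def2-SVP in the gas phase raises the barrier, counted from the separated molecules, by 14.5 kcal/mol.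

The vibrations can also be treated differently. The treatment of low modes after Grimme gives each vibration an entropy between that of a harmonic oscillator and that of a free rotor, closer to the rotor the softer the vibration, while zero-point energy and enthalpy stay harmonic. This treatment yields a barrier that comes to 28.3 kcal/mol in free energy (low modes after Grimme, 1 atm) above the separated molecules at ωB97M-V/def2-TZVP//B3LYP-D3(BJ)/def2-SVP in the gas phase.

The standard state is a further choice. Its change gives a barrier that comes to 25.9 kcal/mol in free energy (harmonic, 1 M) above the separated molecules at ωB97M-V/def2-TZVP//B3LYP-D3(BJ)/def2-SVP in the gas phase. With low modes after Grimme the same change gives a barrier that comes to 26.4 kcal/mol in free energy (low modes after Grimme, 1 M) above the separated molecules at ωB97M-V/def2-TZVP//B3LYP-D3(BJ)/def2-SVP in the gas phase.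

So far every count began at the separated molecules. The other starting point is the complex of the two partners. From there the calculation has a barrier that comes to 16.8 kcal/mol in electronic energy above the complex of the two partners at ωB97M-V/def2-TZVP//B3LYP-D3(BJ)/def2-SVP in the gas phase. The free energy from that zero stands as a barrier that comes to 18.6 kcal/mol in free energy (harmonic, 1 atm) above the complex of the two partners at ωB97M-V/def2-TZVP//B3LYP-D3(BJ)/def2-SVP in the gas phase. With low modes after Grimme it stands as a barrier that comes to 18.2 kcal/mol in free energy (low modes after Grimme, 1 atm) above the complex of the two partners at ωB97M-V/def2-TZVP//B3LYP-D3(BJ)/def2-SVP in the gas phase.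

How far apart do the two zeros lie? Counted from the complex of the two partners the barrier in electronic energy at B3LYP-D3(BJ)/def2-SVP in the gas phase is 5.8 kcal/mol higher than counted from the separated molecules. The depth of the complex is no sharp number here: in a double-zeta basis close partners borrow each other's basis functions, and that lowers both the complex and the transition state by a few kcal/mol against the separated molecules.

Last comes the place where the step leads. The path shows a reaction energy that comes to -70.0 kcal/mol in electronic energy between the minima at the two ends of the path at ωB97M-V/def2-TZVP//B3LYP-D3(BJ)/def2-SVP in the gas phase. It also shows a reaction energy that comes to -69.4 kcal/mol in electronic energy between the minima at the two ends of the path at B3LYP-D3(BJ)/def2-SVP in the gas phase. The two sides show a reaction energy that comes to -73.7 kcal/mol in electronic energy between the separate, relaxed molecules of the two sides at ωB97M-V/def2-TZVP//B3LYP-D3(BJ)/def2-SVP in the gas phase. The blind forecast of -52.0 kcal/mol for the reaction energy in electronic energy between the separate, relaxed molecules of the two sides at ωB97M-V/def2-TZVP//B3LYP-D3(BJ)/def2-SVP in the gas phase came out 21.7 kcal/mol too high.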